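Let us put the two structures side by side, `[CH2:3]=[CH:2][O:6][CH2:7][C:9]#[C:4]C(=O)OC` on the left and `[CH2:7]=[C:9]=[C:4]([CH2:3][CH:2]=[O:6])C(=O)OC` on the right, and begin where the forecaster began. On seeing them the forecaster thought of a sigmatropic shift of a propargyl vinyl ether. It pictured the six atoms C3, C2, O6, C7, C9 and C4 in one cyclic arrangement, and it expected the closing and the opening to happen inside that one ring.

The forecaster reasoned that the driving force would come from the trade of a carbon-oxygen single bond and an alkyne for a carbonyl group and an allene. From that it concluded that the step should give off energy, and that the transition state should stand in the middle of the path. The forecaster thought that the ester group on C4 would pull electron density out of the alkyne, but mistook C4 for the electrophilic end, which is really the far carbon C9, and so thought that C4 should take up the new bond more readily. It reasoned that this would bring the bond making and the bond breaking closer to each other in their progress, and that it should take something off the barrier. The forecaster argued that nothing else would speed the shift, and that the cost of the cyclic arrangement should add to the free energy. For the geometry the forecaster expected both partial bonds to be stretched well beyond ordinary bonds and to have bond orders of like size.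

Now we write down what anyone reads off the drawings. The labelled reaction is `COC(=O)[C:4]#[C:9][CH2:7][O:6][CH:2]=[CH2:3]>>COC(=O)[C:4]([CH2:3][CH:2]=[O:6])=[C:9]=[CH2:7]`. C3-C4 forms. O6-C7 breaks. C2 is a vinyl carbon on the left and a carbonyl carbon on the right, and C7 is a methylene carbon next to oxygen on the left and the end of the allene on the right. The reacting atoms make a ring of six atoms at the transition state.

We go to the geometry next, starting with the carbon-carbon contact. The optimised saddle point has a C3-C4 distance of 2.00 Å at the transition state, and the same pair of atoms shows a C3-C4 distance of 1.52 Å at the product end of the path. The blind forecast of 2.25 Å for C3-C4 at the transition state came out 0.25 Å too long.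

Then the ether bond. It starts with an O6-C7 distance of 1.41 Å at the reactant end of the path, and at the saddle point we find an O6-C7 distance of 1.54 Å at the transition state. For this second distance, the forecast of 1.95 Å for O6-C7 came out 0.41 Å too long.

How is the motion over the top shared between these two bonds? The saddle point carries a single imaginary frequency of 431i cm-1, and within it C3-C4 makes up 92% of the stretching of the two forming and breaking bonds in the imaginary mode.

How far has each bond come? A word on definitions: charges are IAO charges and bond orders are Wiberg bond orders in the IAO basis, at B3LYP-D3(BJ)/def2-SVP. By this measure C3-C4 has made 44% of its change in bond order at the transition state, while O6-C7 has made 19% of its change in bond order. This leaves the two partial bonds further apart in bond order than the forecaster expected. In the calculation, on average the two forming and breaking bonds stand at 31% of their change in bond order. As to where on the path the saddle point stands, the blind forecast that the transition state would be central does not hold: the saddle point is early.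

What remains on the board is the energy. Here is our convention: energies are given in free energy (low modes after Grimme, 1 M) at ωB97M-V/def2-TZVP//B3LYP-D3(BJ)/def2-SVP in the gas phase, unless something else is named, and a barrier is counted from the minimum at the reactant end of the path. The two ends of the path are separated by a reaction energy of -27.7 kcal/mol in free energy (low modes after Grimme, 1 M) between the minima at the two ends of the path at ωB97M-V/def2-TZVP//B3LYP-D3(BJ)/def2-SVP in the gas phase. The climb itself comes out as a 29.2 kcal/mol barrier in free energy (low modes after Grimme, 1 M) above the minimum at the reactant end of the path at ωB97M-V/def2-TZVP//B3LYP-D3(BJ)/def2-SVP in the gas phase. On its height, the blind forecast of 27.0 kcal/mol for the barrier in free energy (low modes after Grimme, 1 M) above the minimum at the reactant end of the path at ωB97M-V/def2-TZVP//B3LYP-D3(BJ)/def2-SVP in the gas phase came out 2.2 kcal/mol too low.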